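`C/[N:3]=[C:5](\c1ccncc1)[O:7][c:2]1ccccc1`

The bonds in question are C2-N3 and C2-O7, and the drawing holds both: `C/[N:3]=[C:5](\c1ccncc1)[O:7][c:2]1ccccc1>>C[N:3]([C:5](c1ccncc1)=[O:7])[c:2]1ccccc1`. The starting molecule is an imidate. Its central carbon, C5, carries a double bond to N3, a single bond to O7 and a pyridine ring, which is joined through the ring carbon opposite the ring nitrogen. N3 bears a methyl group, and its other link is the double bond to C5. O7 connects C5 to C2, and C2 is a carbon of a phenyl ring with no substituent, with hydrogen on each of its two neighbouring ring carbons. O7 and N3 are both bonded to C5, which puts one atom between the old site of the phenyl ring and the new one. The phenyl ring shifts from oxygen to nitrogen: C2-O7 breaks and C2-N3 forms in the same step. At the central carbon, O7-C5 rises to a double bond and C5-N3 drops to a single bond. The product is an amide: N3 now bears the phenyl ring, and O7 is a carbonyl oxygen with C5 as its one partner.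

This reaction's class has a card (the numbers of one class's reactions, counted together), which rests on 36 reactions of our own computing; each is, as drawn, a Chapman rearrangement; they all start from an aryl or pyridin-2-yl N-methylimidate, a phenyl acetimidate with an aryl or furyl group on nitrogen, or phenyl N-(3-methoxyphenyl)formimidate, with a second aromatic ring on the imidoyl carbon, on the ring that shifts or on nitrogen. The level is ωB97M-V/def2-TZVP//B3LYP-D3(BJ)/def2-SVP in the gas phase, the energies are electronic, and a barrier counts from the minimum at the reactant end of the path. From 39.4 kcal/mol to 44.5 kcal/mol run the middle eight tenths of the card's barriers; the median of all is 41.0 kcal/mol. How far the median of the others carries as an estimate, the members show: left out in turn and given it, they are missed by 1.8 kcal/mol on the mean; for 53% of them it lies within two kcal/mol. The estimate for this reaction is 40.8 kcal/mol: the median of the members beside it. 41.6 kcal/mol is the barrier from this reaction's own calculation. This barrier lies inside the span in which eight of ten of the card's barriers lie. The estimate is 0.8 kcal/mol too low; this miss is smaller than the card's mean error, 1.8 kcal/mol. At the saddle point, the card has C2-N3 between 1.81 Å and 1.89 Å in eight of ten reactions and estimates 1.83 Å; calculated: 1.84 Å; the card has C2-O7 between 1.69 Å and 1.79 Å in eight of ten reactions and estimates 1.70 Å; calculated: 1.71 Å.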